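The ring of atoms in which the bonds change at the saddle point of `C1C[N+:6]([O-:9])=[CH:3]C1.C1C[C:2](=[O:4])C1>>C1C[N:6]2[O:9][C:2]3(CCC3)[O:4][C@@H:3]2C1` has five members: C3, N6, O9, C2 and O4. As drawn, from left to right, this step is a 1,3-dipolar cycloaddition of a nitrone to a carbonyl group.

The nitrone `[O-:9][N+:6]1=[CH:3]CCC1` holds N6 in its ring with a formal positive charge. A double bond joins N6 to C3, and O9 sits on N6 with a formal negative charge. The carbonyl compound `[O:4]=[C:2]1CCC1` holds C2 in a four-membered carbon ring, with O4 double-bonded to it. Two bonds form in the step: C3-O4 and O9-C2. C3-N6 drops to a single bond, and O4-C2 drops to a single bond. In the product `C1C[C@H:3]2[O:4][C:2]3(CCC3)[O:9][N:6]2C1`, C2 bears both O9 and O4 and keeps its four-membered carbon ring, while C3 bears N6, O4 and one hydrogen.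

The saddle point of this step and the minima on both sides were optimised at B3LYP-D3(BJ)/def2-SVP in the gas phase, and every other level named here is a single point on those geometries. Two questions are open. How high does the saddle point stand, and how far does that height differ from one level to another? What reaction energy does each level assign to the step?

Barriers are counted from the separated molecules; unless something else is named they are given in electronic energy, in the gas phase, at B3LYP-D3(BJ)/def2-SVP. On that footing the calculation arrives at a barrier of 5.2 kcal/mol in electronic energy above the separated molecules at B3LYP-D3(BJ)/def2-SVP in the gas phase. The single-point series opens with a barrier of 7.1 kcal/mol in electronic energy above the separated molecules at M06-2X/def2-TZVP//B3LYP-D3(BJ)/def2-SVP in the gas phase. Next stands a barrier of 7.6 kcal/mol in electronic energy above the separated molecules at PBE0-D3(BJ)/def2-TZVP//B3LYP-D3(BJ)/def2-SVP in the gas phase. Then comes a barrier of 5.8 kcal/mol in electronic energy above the separated molecules at ωB97M-V/def2-TZVP//B3LYP-D3(BJ)/def2-SVP in the gas phase. The series closes on another basis set, with a barrier of 9.4 kcal/mol in electronic energy above the separated molecules at ωB97X-D/6-311+G(d,p)//B3LYP-D3(BJ)/def2-SVP in the gas phase.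

Now the reaction energies, in the same order of levels. The level of the geometry assigns the step a -16.1 kcal/mol reaction energy in electronic energy between the separate, relaxed molecules of the two sides at B3LYP-D3(BJ)/def2-SVP in the gas phase. The series of single points begins with a -21.4 kcal/mol reaction energy in electronic energy between the separate, relaxed molecules of the two sides at M06-2X/def2-TZVP//B3LYP-D3(BJ)/def2-SVP in the gas phase. Next stands a -17.1 kcal/mol reaction energy in electronic energy between the separate, relaxed molecules of the two sides at PBE0-D3(BJ)/def2-TZVP//B3LYP-D3(BJ)/def2-SVP in the gas phase. Then comes a -21.1 kcal/mol reaction energy in electronic energy between the separate, relaxed molecules of the two sides at ωB97M-V/def2-TZVP//B3LYP-D3(BJ)/def2-SVP in the gas phase. The entry on the other basis set is a -15.3 kcal/mol reaction energy in electronic energy between the separate, relaxed molecules of the two sides at ωB97X-D/6-311+G(d,p)//B3LYP-D3(BJ)/def2-SVP in the gas phase.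

Each of the four single-point levels also has a shift of its barrier, taken here in the same order. Set against B3LYP-D3(BJ)/def2-SVP, M06-2X/def2-TZVP//B3LYP-D3(BJ)/def2-SVP raises the barrier, counted from the separated molecules, by 1.9 kcal/mol, both in electronic energy in the gas phase. For the next level, set against B3LYP-D3(BJ)/def2-SVP, PBE0-D3(BJ)/def2-TZVP//B3LYP-D3(BJ)/def2-SVP raises the barrier, counted from the separated molecules, by 2.4 kcal/mol, both in electronic energy in the gas phase. Third in the series, set against B3LYP-D3(BJ)/def2-SVP, ωB97M-V/def2-TZVP//B3LYP-D3(BJ)/def2-SVP moves the barrier, counted from the separated molecules, by 0.6 kcal/mol, which counts as about the same, both in electronic energy in the gas phase. Closing the series, set against B3LYP-D3(BJ)/def2-SVP, ωB97X-D/6-311+G(d,p)//B3LYP-D3(BJ)/def2-SVP raises the barrier, counted from the separated molecules, by 4.2 kcal/mol, both in electronic energy in the gas phase.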